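How far along its path does the saddle point of this step lie, and where does that place the step among those of its class? The ring of atoms in which the bonds change can be read off the reaction as drawn, `N#Cc1cccc([N:8]=[N+:3]=[N-:9])c1.C[C:6]([N+](=O)[O-])=[CH2:5]>>C[C@:6]1([N+](=O)[O-])[N:8](c2cccc(C#N)c2)[N:3]=[N:9][CH2:5]1`. At the saddle point the reacting atoms form a ring of five atoms: N8, N3 and N9 from the azide, C5 and C6 from the alkene. The step drawn here, read from left to right, is a 1,3-dipolar cycloaddition of an azide to an alkene.

The azide is `N#Cc1cccc([N:8]=[N+:3]=[N-:9])c1`. Its three nitrogen atoms form a chain: N8 is bonded to a benzene ring, N3 stands in the middle with a positive formal charge, and N9 is the terminal atom with a negative formal charge. The benzene ring carries a cyano group on the carbon meta to the one bearing N8, so the cyano group stands on no reacting atom and on no neighbour of one.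

The alkene is `[CH2:5]=[C:6](C)[N+](=O)[O-]`. Its double bond joins C6 and C5. C6 carries a methyl group and a nitro group, the latter attached through its nitrogen. C5 is a methylene end with two hydrogens and no other group.

Two new bonds join the partners: N8-C6 forms and N9-C5 forms. The nitrogen bearing the benzene ring thus goes to the carbon with the methyl and nitro groups, and the terminal nitrogen goes to the methylene end. No bond breaks. N8-N3 drops to a single bond, and C6-C5 drops to a single bond. N3-N9 is drawn as a double bond on both sides of the arrow, and the formal charges on N3 and N9 are absent from the product as drawn.

The product is `C[C@@:6]1([N+](=O)[O-])[CH2:5][N:9]=[N:3][N:8]1c1cccc(C#N)c1`. It holds N8, N3, N9, C5 and C6 in one ring, joined in that order, with C6 bonded back to N8. N8 keeps the benzene ring with its cyano group. C5 is now a methylene group between N9 and C6. C6 has four neighbours other than hydrogen, namely N8, C5, the methyl carbon and the nitro nitrogen, and it is a stereocentre, drawn with one configuration.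

Counted from the complex of the two partners, the energies are electronic, at B3LYP-D3(BJ)/def2-SVP in the gas phase; how far a bond has come is measured by the share made of its change in Wiberg bond order from end to end of the path. 19.1 kcal/mol is the barrier, -18.5 kcal/mol the reaction energy. At the saddle point N8-C6 measures 2.19 Å (bond order 0.29) and N9-C5 measures 1.99 Å (bond order 0.45). At the saddle point the two forming bonds have come 37% of their way on the mean; its class, 434 steps computed alike, has a median of 35%, with eight of ten from 26% to 39%: this step lies inside that span. Halved at the median of their reaction energies, -21.0 kcal/mol, these steps show a median of 34% at the saddle points of the more downhill half and of 37% in the other half: in this class the bonds have come less far at the saddle points of the more downhill steps; this step is of the less downhill half. Beside two other classes computed alike, from the most downhill on, each with its median reaction energy and the median of how far the bonds have come at its saddle points: a 1,3-dipolar cycloaddition of a diazo compound to an alkyne, 233 steps: -44.0 kcal/mol, 27%; this step's class, 434 steps: -21.0 kcal/mol, 35%; a [1,5]-sigmatropic hydrogen shift, 508 steps: -3.4 kcal/mol, 49%. In this step's class the bonds have come within 9 points of the class's median in eight of ten or more of the steps: so much to allow for on a next step of the class; less far the more downhill that next step is.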